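The question is which bonds change in the step `[CH:6]#[N+:5][CH2-:8].CC(=O)N(C)[C:7](C)=[CH2:9]>>CC(=O)N(C)[C@:7]1(C)[CH:6]=[N:5][CH2:8][CH2:9]1`, and which groups sit at its reacting atoms. In `[CH:6]#[N+:5][CH2-:8]`, C6 carries one hydrogen and a triple bond to N5, which bears the formal positive charge; C8, on the other side of N5, is a methylene end with the formal negative charge. In `[CH2:9]=[C:7](C)N(C)C(C)=O`, C7 carries a methyl group and an amide nitrogen that itself bears a methyl group and an acetyl group, and its partner in the double bond, C9, is a methylene end. As drawn, from left to right, this step is a 1,3-dipolar cycloaddition of a nitrile ylide to an alkene. Two bonds form, C6-C7 and C8-C9, and they close a five-membered ring of C7, C6, N5, C8 and C9. C7-C9 drops to a single bond. The carbon-nitrogen triple bond of the ylide appears as a double bond in the product `CC(=O)N(C)[C@:7]1(C)[CH:6]=[N:5][CH2:8][CH2:9]1`, which carries no formal charges. C7 is a stereocentre in the product, drawn as one of its two mirror forms. Each barrier stands above the separated molecules; one level serves throughout, B3LYP-D3(BJ)/def2-SVP, and the energies are electronic; the structures are the gas-phase ones throughout, and a solvent model is laid on them in single-point calculations. In the gas phase this step's barrier is 7.8 kcal/mol; in a conductor-like polarizable continuum model of toluene it is 8.9 kcal/mol: the change of medium shifts the barrier by +1.1 kcal/mol. Looking at all 166 counted steps of this class, the same change of medium shifts the barrier by +1.0 kcal/mol in the median, and by +0.5 kcal/mol to +1.5 kcal/mol in eight of ten; this step, itself counted, lies within that span. If a further step of this class is in question, the barrier in the gas phase plus 1.0 kcal/mol serves as the estimate of the one in the conductor-like model of toluene, plus or minus 0.5 kcal/mol, the farthest that the span runs from its median; the margin tells how well the one medium's barrier can stand in for the other's, nothing on the continuum model's accuracy. With this step's own numbers the rule reads 7.8 kcal/mol plus 1.0 kcal/mol, or 8.8 kcal/mol; the calculation in the conductor-like model of toluene gives 8.9 kcal/mol; the gap, 0.1 kcal/mol, lies inside the margin; the barrier in the gas phase, left as it is, lies 1.1 kcal/mol from the value computed in the conductor-like model of toluene.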